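Student: How high is the barrier for turning `N/C=C(\N)CC=O` into `NC1CC1(N)C=O`, and what does the saddle point look like?

Tutor: Let us take it as a test of a blind forecast. The forecaster could see the two drawn structures, the list of bonds that change, the method and the medium. It could see no energy, no distance and no bond order from the calculation.

Here is the reaction with its labels: `N/[CH:9]=[C:5](\N)[CH2:2][CH:8]=O>>N[CH:9]1[C:5](N)([CH:8]=O)[CH2:2]1`. In the reactant the methylene carbon C2 sits between C5 and the formyl carbon C8, and C5 is double-bonded to C9. In the product C2, C5 and C9 make a three-membered ring, and the formyl group stands on C5. Reading one drawing against the other, C2-C9 forms, C5-C8 forms, and C2-C8 breaks. The four reacting atoms form a ring of four at the saddle point.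

Now the reasoning toward the guesses. The forecaster pictured the formyl group shifting from one carbon to its neighbour while the methylene carbon closes the small ring. The forecaster reasoned that giving up a whole carbon-carbon single bond in a neutral closed-shell molecule should be costly. It reasoned that making two new bonds in a tight triangular arrangement would add to that cost, so a barrier like that of a unimolecular alkyl migration was expected. The forecaster thought that the reactant would draw stability from a conjugated skeleton and that the product would give this up, but it was mistaken about the skeleton: the saturated C2 separates the alkene from the formyl group, and only the amino lone pairs conjugate with the alkene. On the forecaster's premise the product should lie above the reactant, and the forecaster concluded that this would place the transition state in the middle. For the geometry, the forecaster expected the breaking bond to be clearly stretched and the ring-closing bond to be somewhat longer than that.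

The RGD1 data set gives the saddle point and the energies: electronic energies at B3LYP-D3/TZVP in the gas phase, each side as the set optimised it. Ours, on the set's geometries, are the bond orders (Wiberg, IAO basis) and the IAO charges, at B3LYP-D3(BJ)/def2-SVP. The set assigned the saddle point to this reaction with a trained classifier, and it reports no path followed from it at a DFT level.

Look at the geometry of the saddle point before any energy. The calculation gives lengths of 2.09 Å for C2-C9 and 1.58 Å for C5-C8 and 1.55 Å for C2-C8 at the transition state. On the two bonds of the formyl carbon: C5-C8 at the transition state, 1.58 Å, and C2-C8, 1.55 Å, are about the same. The bond orders tell how much of each change is made there: C5-C8 has made 79% of its change in bond order at the transition state, and C2-C9 has made 41% of its change in bond order. For the breaking bond, C2-C8 has made 13% of its change in bond order. As an average, the three forming and breaking bonds have made 44% of their change in bond order on average. The former double bond appears as C5-C9 with a bond order of 1.24. The calculation also gives a synchronicity of 0.61 at the transition state.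

Then the energies. The calculation gives a barrier of 63.9 kcal/mol above the reactant. Between the two sides it gives a reaction energy of 10.9 kcal/mol. For the way back it gives a 53.0 kcal/mol reverse barrier above the product.

Now the verdicts, item by item. On the ring-closing bond: the blind forecast of 2.15 Å for C2-C9 at the transition state came out 0.06 Å too long, which counts as a hit. On the breaking bond: the forecast of 2.05 Å for C2-C8 came out 0.50 Å too long. On the position of the saddle point: the blind forecast that the transition state would be central holds: this is a central transition state. On the height: the blind forecast of 48.0 kcal/mol for the barrier came out 15.9 kcal/mol too low.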